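Look at `C=C[C:8]#[N+:2][O-:4].CC[C:1](C(=O)OC)=[CH2:7]>>C=C[C:8]1=[N:2][O:4][CH2:7][C@@:1]1(CC)C(=O)OC`: two bonds have to be made, C8-C1 and O4-C7, and no bond has to break outright. As drawn, from left to right, this step is a 1,3-dipolar cycloaddition of a nitrile oxide to an alkene.

What is the left-hand molecule? It is the nitrile oxide `C=C[C:8]#[N+:2][O-:4]`. Its carbon C8 carries a vinyl group and is joined to N2 by a triple bond. N2 bears the formal positive charge, and O4, bonded to N2 alone, bears the formal negative charge. The atoms that take on new partners are therefore the two ends of the chain C8, N2, O4, with N2 in the middle.

And the partner? It is the alkene `[CH2:7]=[C:1](CC)C(=O)OC`, with its double bond between C1 and C7. C7 is a methylene end with two hydrogens. C1 bears no hydrogen: it carries an ethyl group and a methyl ester group.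

Which end meets which? The labels tell you: C8 bonds to C1, the carbon with the two substituents, and O4 bonds to C7, the methylene end.

What happens to the bonds already there? C1-C7 drops to a single bond. C8-N2 is a triple bond on the left and a double bond on the right. The formal charges on N2 and O4 are gone on the right. The vinyl, ethyl and ester groups appear on both sides as they stand.

In `C=C[C:8]1=[N:2][O:4][CH2:7][C@@:1]1(CC)C(=O)OC` the new feature is the ring through C8, N2, O4, C7 and C1. C1 now bears four carbon neighbours and is drawn as a stereocentre, and C7 bears oxygen.

B3LYP-D3(BJ)/def2-SVP, gas phase, for energies, geometries and harmonic frequencies alike; in this class two molecules meet at the saddle point, and both barriers count from the separated molecules. Vibrations keep half a quantum each even at absolute zero: the zero-point energy; its change on the way to the saddle point goes into the barrier. 7.3 kcal/mol in electronic energy, 8.3 kcal/mol with zero-point energy: a correction of +1.0 kcal/mol. In the 1,460 reactions counted for this class the median correction is +0.8 kcal/mol, four in five from +0.2 kcal/mol to +1.2 kcal/mol. For a further reaction of the class: its electronic barrier plus 0.8 kcal/mol, margin 0.6 kcal/mol: enough in at least four of five counted reactions. Here: 7.3 kcal/mol plus 0.8 kcal/mol makes 8.1 kcal/mol, against 8.3 kcal/mol computed: 0.2 kcal/mol apart, inside the margin.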